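`c1ccc(C[C@@H:5]2[CH:6]=[CH:4][O:1]2)cc1>>c1ccc(C/[CH:5]=[CH:6]/[CH:4]=[O:1])cc1`

`C[Si](C)(C)[C@H:5]1[CH:6]=[CH:4][O:1]1>>C[Si](C)(C)/[CH:5]=[CH:6]/[CH:4]=[O:1]`

The two reactions drawn here belong to one class: read from left to right, each is a four-electron ring opening of a 2H-oxete.

The reacting core stays the same in the benzyl member and the trimethylsilyl member. Each reactant holds a four-membered ring of one oxygen and three carbons, with one carbon-carbon double bond inside it. By the labels, the ring runs from O1 to C4, on to C6 and C5, and closes back on O1; the double bond lies between C4 and C6. C5 is the saturated ring carbon, bonded to O1, C6, one hydrogen and the substituent. In each reaction O1-C5 breaks, and no new bond forms between atoms that were apart. In the same step, O1-C4 rises to a double bond, C6-C5 rises to a double bond, and C4-C6 drops to a single bond. The one group that is changed stands directly on C5, an atom that loses a bond. In the benzyl member, C5 carries a methylene group attached to a phenyl ring; in the trimethylsilyl member, C5 carries a silicon atom bearing three methyl groups. Each product is an open-chain unsaturated aldehyde, with C4 as the aldehyde carbon and O1 as its oxygen. As drawn, C4 and the substituent on C5 stand trans across the double bond between C6 and C5.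

Both levels are asked on one set of geometries, optimised at B3LYP-D3(BJ)/def2-SVP; two barriers that lie 1.0 kcal/mol or less apart count as too close to call; for either member a barrier is the height above the reactant at its lowest located minimum; the kind of energy and the medium stay the same throughout: electronic energy, in the gas phase.

At B3LYP/def2-SVP the calculation gives 22.9 kcal/mol for the benzyl member and 25.5 kcal/mol for the trimethylsilyl member: the benzyl member has the lower one, by 2.6 kcal/mol.

At B3LYP-D3(BJ)/def2-SVP the barrier is 22.8 kcal/mol for the benzyl member and 25.4 kcal/mol for the trimethylsilyl member: the two lie 2.6 kcal/mol apart, and the benzyl member has the lower barrier.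

Set against B3LYP/def2-SVP, B3LYP-D3(BJ)/def2-SVP moves the benzyl member's barrier by -0.1 kcal/mol and the trimethylsilyl member's by -0.1 kcal/mol: taken as the trimethylsilyl member's barrier less the benzyl member's, the gap is +2.6 kcal/mol before the change and after, no move to the tenth.

Taking the counted pairs of the class together, 368 pairs of 264 reactions, a barrier's move has a median size of 0.5 kcal/mol, a gap's move one of 0.2 kcal/mol, and eight of ten gaps move by no more than 0.4 kcal/mol; the order that is called at B3LYP/def2-SVP, in 294 pairs, stands at B3LYP-D3(BJ)/def2-SVP in 290, is turned round in none and is too close to call in 4; this pair is one of those counted.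

If a further pair of this class is in question, the gap at B3LYP-D3(BJ)/def2-SVP is estimated as the gap at B3LYP/def2-SVP, plus or minus 0.4 kcal/mol in eight cases of ten; against a gap's 0.2 kcal/mol, a barrier's own median move is 0.5 kcal/mol: twice as much or more; these numbers leave aside how near either level comes to the truth.

Here the gap moves by 0.0 kcal/mol and so lies within the 0.4 kcal/mol that eight of ten keep; the benzyl member has the lower barrier at B3LYP/def2-SVP and at B3LYP-D3(BJ)/def2-SVP alike: the order holds.

How often such an estimate holds was counted on some computed cases of the class; for further cases it may hold less often.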